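Read the groups off the drawing: `CC(=O)[C:2]#[N+:9][O-:3].C=CC[CH:1]=[CH2:4]>>C=CC[C@@H:1]1[O:3][N:9]=[C:2](C(C)=O)[CH2:4]1`. As drawn, from left to right, this step is a 1,3-dipolar cycloaddition of a nitrile oxide to an alkene.

On the left stands `CC(=O)[C:2]#[N+:9][O-:3]`. Its carbon C2 carries an acetyl group, which puts a ketone carbonyl directly next to a reacting carbon, and C2 has no hydrogen. C2 is joined by a triple bond to N9, and N9 by a single bond to O3. N9 carries a formal positive charge and O3 a formal negative one. The three atoms form a chain with N9 in the middle, and the two ends, C2 and O3, are the atoms that take on new partners.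

The other molecule is `C=CC[CH:1]=[CH2:4]`, a chain of five carbons with a double bond at each end and one methylene group between them. The double bond that reacts is C4-C1. C4 is the bare methylene end, with two hydrogens and no other group. C1 carries one hydrogen and the rest of the chain, an allyl group, whose own double bond takes no part in the step and stands unchanged in the product. The acetyl group comes through unchanged as well.

Two new bonds form: C2-C4 joins carbon to carbon, and O3-C1 joins oxygen to carbon. C2-N9 drops to a double bond, and C4-C1 drops to a single bond. In the product, `C=CC[C@H:1]1[CH2:4][C:2](C(C)=O)=[N:9][O:3]1`, a new five-membered ring holds O3, N9, C2, C4 and C1, and both formal charges are gone. C1 is a new stereocentre, drawn as a single configuration.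

Electronic energies in the gas phase, barriers from the separated molecules; both levels on geometries from B3LYP-D3(BJ)/def2-SVP. Between B3LYP-D3(BJ)/def2-SVP and ωB97M-V/def2-TZVP this step's barrier moves by +4.5 kcal/mol: from 5.0 kcal/mol to 9.5 kcal/mol. Eight of ten of the 1,453 steps of its class computed alike show a move between +3.8 kcal/mol and +5.7 kcal/mol, with a median of +4.9 kcal/mol: this step lies inside that span. The barrier at B3LYP-D3(BJ)/def2-SVP with the class's median added came within 1.1 kcal/mol of the barrier at ωB97M-V/def2-TZVP in eight of ten or more of these steps: allow for as much on a next step of the class. For this step too the sum came within the allowance: 9.9 kcal/mol, 0.4 kcal/mol from its barrier at ωB97M-V/def2-TZVP.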